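A: The forecaster could see the structures and the list of bonds that change. It could also see the level and the medium, and it could see no number of the calculation.
B: Which structures, exactly?
A: One line holds them: `C[C:8](=[O:9])[C@H:2](c1ccoc1)[SiH3:7]>>C/[C:8]([O:9][SiH3:7])=[CH:2]\c1ccoc1`.
B: Read that line for me, atom by atom.
A: On the left, C2 carries a silyl group, a furan ring and a hydrogen. C2 is joined to the carbonyl carbon C8, which also bears a methyl group, and O9 is the carbonyl oxygen. On the right, the silicon Si7 is bonded to O9, and C2 and C8 are joined by a double bond.
B: And the bonds that change?
A: Si7-C2 breaks and Si7-O9 forms. C2-C8 rises to a double bond and C8-O9 drops to a single bond.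
A: As drawn, from left to right, this step is a 1,3-shift of a silyl group from carbon to oxygen.
B: What did the forecaster make of that, with only those drawings in hand?
A: It pictured silicon bridging C2 and O9 in a single motion. The forecaster reasoned that the new oxygen-silicon bond would be stronger than the old carbon-silicon bond, so it expected a downhill step.
B: And the height of the climb?
A: The forecaster thought the bent path forced on silicon would be costly. It also thought the angle at the migrating centre would be sharply distorted. The forecaster concluded that the barrier would remain a real obstacle despite the downhill step.
B: What shape did it give the saddle point?
A: The forecaster expected the breaking bond Si7-C2 to be stretched past its normal length, and it expected the forming bond Si7-O9 to be still long. Both bonds should be partly made at that point.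
B: And the position of that point along the path?
A: The forecaster reasoned that the product would be the more stable side. It judged that C2 would already have much of its planar character. The forecaster concluded that the transition state would be central.
B: Now the calculation. Start with the bond that breaks.
A: The computed path has Si7-C2 measuring 1.92 Å at the reactant end of the path, and then Si7-C2 measuring 2.25 Å at the transition state. The forecast of 2.30 Å for Si7-C2 came out 0.05 Å too long, which counts as a hit.
B: The bond that forms?
A: The optimised saddle point has Si7-O9 measuring 1.94 Å. The forecast of 1.95 Å for Si7-O9 came out 0.01 Å too long, which counts as a hit.
B: And the end of the path?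
A: There the structure shows Si7-O9 measuring 1.68 Å at the product end of the path.
B: What does the motion at the saddle point look like?
A: The structure has a single imaginary frequency of 423i cm-1. Of the stretching of the two forming and breaking bonds in the imaginary mode, Si7-C2 makes up 56%.
B: How far have the bonds come in electronic terms?
A: Here bond orders are Wiberg bond orders in the IAO basis and charges are IAO charges, at B3LYP-D3(BJ)/def2-SVP. The saddle point carries an Si7-O9 bond order of 0.44 at the transition state and an Si7-C2 bond order of 0.40. Beside them stand a C2-C8 bond order of 1.30 and a C8-O9 bond order of 1.39. Si7-O9 stands at 53% of its change in bond order, and Si7-C2 stands at 55% of its change in bond order. On average the two forming and breaking bonds stand at 54% of their change in bond order. The blind forecast that the transition state would be central holds: this is a central transition state.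
B: What about the atoms at the two ends of the shift?
A: On silicon the computed charges are Si7 with a charge of 0.63 e at the reactant end of the path and Si7 with a charge of 0.75 e at the transition state. The oxygen partner has O9 with a charge of -0.40 e at the reactant end of the path and O9 with a charge of -0.49 e at the transition state.
B: That leaves the energies. How are they counted?
A: Energies are given in enthalpy at ωB97M-V/def2-TZVP//B3LYP-D3(BJ)/def2-SVP in the gas phase, unless something else is named, and a barrier is counted from the reactant at its lowest located minimum.
B: How do the two sides of the reaction compare?
A: Between them lies a -9.1 kcal/mol reaction energy in enthalpy between the separate, relaxed molecules of the two sides at ωB97M-V/def2-TZVP//B3LYP-D3(BJ)/def2-SVP in the gas phase.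
B: How many stages does the path have?
A: The path has a single stage.
B: Does a surrounding medium move the climb?
A: Going from the gas phase to the SMD (solvation model based on density) continuum model of acetonitrile at B3LYP-D3(BJ)/def2-SVP, in electronic energy, moves the barrier, counted from the reactant at its lowest located minimum, by 0.8 kcal/mol, which counts as about the same. Going from the gas phase to the SMD (solvation model based on density) continuum model of toluene at B3LYP-D3(BJ)/def2-SVP, in electronic energy, moves the barrier, counted from the reactant at its lowest located minimum, by 0.4 kcal/mol, which counts as about the same.
B: And the barrier itself, across the functionals?
A: Keeping the structures of the saddle point and of the minima on both sides as B3LYP-D3(BJ)/def2-SVP gave them, the barrier in enthalpy above the reactant at its lowest located minimum in the gas phase is 26.0 kcal/mol at B3LYP-D3(BJ)/def2-SVP, 23.5 kcal/mol at B3LYP-D3(BJ)/def2-TZVP, 23.3 kcal/mol at M06-2X/def2-TZVP, 24.4 kcal/mol at PBE0-D3(BJ)/def2-SVP and 23.1 kcal/mol at ωB97M-V/def2-TZVP. The blind forecast of 30.0 kcal/mol for the barrier in enthalpy above the reactant at its lowest located minimum at ωB97M-V/def2-TZVP//B3LYP-D3(BJ)/def2-SVP in the gas phase came out 6.9 kcal/mol too high.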